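`C[N+:9](C)([CH2-:4])[CH2:3][CH2:8]C#N`

The bonds to be made and broken are H8-C4, H8-C8 and C3-N9, all in this reaction: `C[N+:9](C)([CH2-:4])[CH2:3][CH2:8]C#N>>C[N:9](C)[CH3:4].N#C[CH:8]=[CH2:3]`. The step drawn here, read from left to right, is an alpha',beta elimination of a free ammonium ylide over five centres, the ylide carbon taking the beta hydrogen, giving an alkene and a tertiary amine. The starting material `[CH2-:4][N+:9](C)(C)[CH2:3][CH2:8]C#N` is one neutral molecule that carries two formal charges: N9 is a quaternary nitrogen with the plus charge, and C4, a methylene bonded straight to it, bears the minus charge. N9 also carries two methyl groups and a two-carbon chain. C3 is the methylene of that chain on N9, and C8, the next carbon along, bears the cyano group and H8. H8 passes from C8 to C4: H8-C4 forms and H8-C8 breaks. C3-N9 breaks in the same step. The two products are trimethylamine `C[N:9](C)[CH3:4]` and acrylonitrile `[CH2:3]=[CH:8]C#N`. In the amine, C4 is a methyl group bearing the former H8 and N9 is a neutral nitrogen; in the nitrile, C8-C3 rises to a double bond. In the steps of this class one molecule passes through the saddle point; either barrier is a height above the reactant at its lowest located minimum; energies, harmonic frequencies and geometries are from B3LYP-D3(BJ)/def2-SVP, the gas ideal, 1 atm, 298.15 K. Three terms lead from the electronic barrier to the free energy of activation: zero-point energy, thermal enthalpy, and minus the temperature times the entropy, each as a change. This step has an electronic barrier of 2.9 kcal/mol; in free energy it stands at 1.3 kcal/mol: a correction of -1.6 kcal/mol. 35 steps of the class are counted: their median correction is -2.9 kcal/mol, and four of five run from -4.2 kcal/mol to -1.5 kcal/mol; this step's correction lies inside that range. Take 2.9 kcal/mol off a further step's electronic barrier to estimate its barrier in free energy; of the class's counted steps at least four in five lay within the margin, 1.4 kcal/mol. 2.9 kcal/mol less 2.9 kcal/mol leaves 0.0 kcal/mol; computed: 1.3 kcal/mol; the gap, 1.3 kcal/mol, lies inside the margin.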